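Start with what sits on the reacting atoms in `[cH:5]1[cH:7][n:8][n:10][cH:11][n:1]1.CC[C:2](C(=O)OC)=[CH2:9]>>CC[C@:2]1(C(=O)OC)[C@H:7]2[CH:5]=[N:1][C@H:11]([N:10]=[N:8]2)[CH2:9]1`: C7 and C11 of the ring in `c1cnncn1` each bear one hydrogen, C2 of `[CH2:9]=[C:2](CC)C(=O)OC` bears an ethyl group and a methyl ester group, and C9 is a methylene end.

As drawn, from left to right, this step is a Diels-Alder reaction of an azine with an alkene or allene.

The first molecule is a six-membered ring of three carbons and three nitrogens, running C5, C7, N8, N10, C11, N1. C7 and C11 stand opposite each other in it, with N8 and N10 on one side and C5 and N1 on the other. The second molecule is an open-chain alkene with its double bond at C2-C9. Two bonds form, C7-C2 and C11-C9, and the two atoms of the alkene link across the ring. C2-C9 drops to a single bond. In the ring, C7-N8, N10-C11, C5-C7 and C11-N1 each drop to a single bond, while N8-N10 and C5-N1 each rise to a double bond. The product, `CC[C@@:2]1(C(=O)OC)[CH2:9][C@@H:11]2[N:1]=[CH:5][C@H:7]1[N:8]=[N:10]2`, is a bridged bicycle with C7 and C11 as bridgeheads, joined by three two-atom bridges: C5 and N1, N8 and N10, C2 and C9. C2 ends as a quaternary carbon. The product is drawn as one stereoisomer, with C2, C7 and C11 as its stereocentres.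

The class is one in which two molecules become one; everything here is at B3LYP-D3(BJ)/def2-SVP in the gas phase, the geometries and harmonic frequencies too; for both reaction energies the reactant side's energy is taken off the product side's: a difference between the separate, relaxed molecules of the two sides; 298.15 K, every species an ideal gas at 1 atm. This step's reaction energy: -13.5 kcal/mol in electronic energy, 4.4 kcal/mol in free energy; the correction is +17.9 kcal/mol. The entropy term alone comes to +15.2 kcal/mol: the product is one molecule where two moved and turned freely, and that motion is now vibration; the rest of the correction, +2.7 kcal/mol, is zero-point energy and thermal enthalpy. Across all classes, over 22,021 computed steps in which two molecules become one (none larger than 28 non-hydrogen atoms), around a median of +18.1 kcal/mol, four in five of the corrections lie from +16.1 kcal/mol to +19.7 kcal/mol; for a step whose class is not counted, that gives: electronic reaction energy plus 18.1 kcal/mol, margin 2.0 kcal/mol. That count is mostly of cycloadditions, though, and a whole class of any kind can lie outside its margin, often at about 15 kcal/mol. Counting this class alone, 586 steps give a median correction of +18.7 kcal/mol, four in five between +17.4 kcal/mol and +20.2 kcal/mol; the step told here stands inside that range. The finer rule puts the reaction energy in free energy of a further step of the class at its electronic reaction energy plus 18.7 kcal/mol, margin 1.5 kcal/mol, that range's farthest reach from its median; neither margin says how accurate a reaction energy is at this level: each measures the spread of the correction. On this step the coarser rule gives 4.6 kcal/mol against 4.4 kcal/mol computed: 0.2 kcal/mol apart, inside the coarser rule's margin of 2.0 kcal/mol. The class's rule, worked likewise: -13.5 kcal/mol plus 18.7 kcal/mol gives 5.2 kcal/mol, 0.8 kcal/mol from the computed 4.4 kcal/mol, inside the class's margin of 1.5 kcal/mol; of the two the rule by the count of molecules lands nearer.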